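The bonds to be made and broken are read from the reaction as drawn, `c1ccc(O[C:3]([CH:10]=[C:5]=[O:8])=[O:6])cc1.FC(F)(F)[CH:4]=[O:2]>>FC(F)(F)[C@@H:4]1[O:6][C:3](Oc2ccccc2)=[CH:10][C:5](=[O:8])[O:2]1`. The step drawn here, read from left to right, is a [4+2] cycloaddition of an alpha-oxoketene with a carbonyl compound to a 1,3-dioxin-4-one. Two bonds form, O6-C4 and C5-O2. The alpha-oxoketene `[O:8]=[C:5]=[CH:10][C:3](=[O:6])Oc1ccccc1` is a phenyl ester: its carbonyl carbon C3 carries the carbonyl oxygen O6 and a phenoxy group, and it is joined to the carbon C10. C10 bears one hydrogen and is doubly bonded to the ketene carbon C5, which in turn is doubly bonded to O8. The carbonyl compound `[O:2]=[CH:4]C(F)(F)F` is trifluoroacetaldehyde: its carbonyl carbon C4 bears one hydrogen and a trifluoromethyl group, and it is doubly bonded to O2. The new bonds join the two ends of the chain O6, C3, C10, C5 to the two atoms of the aldehyde carbonyl group: O6 attaches to C4, and O2 attaches to C5. No bond breaks. Along the chain, O6-C3 drops to a single bond, C3-C10 rises to a double bond, and C10-C5 drops to a single bond. In the aldehyde unit, C4-O2 drops to a single bond. The phenyl ring and the trifluoromethyl group stay as drawn in the reactants. In `[O:8]=[C:5]1[CH:10]=[C:3](Oc2ccccc2)[O:6][C@@H:4](C(F)(F)F)[O:2]1` the new six-membered ring holds O6, C3, C10, C5, O2 and C4. C4 now bears two ring oxygens beside its hydrogen and its trifluoromethyl group and is a stereocentre as drawn, C3 bears the phenoxy group and O6, and C5 bears O8 and O2. On geometries from B3LYP-D3(BJ)/def2-SVP throughout: electronic energies in the gas phase, with barriers from the complex of the two partners. A complex of the two molecules lies 8.9 kcal/mol below them at B3LYP-D3(BJ)/def2-SVP, and the saddle point 1.1 kcal/mol below them: counted from the separated molecules the barrier would be negative, so the barriers here count from the complex. The depth of the complex is no sharp number here: in a double-zeta basis close partners borrow each other's basis functions, and that lowers both the complex and the transition state by a few kcal/mol against the separated molecules. Between B3LYP-D3(BJ)/def2-SVP and ωB97M-V/def2-TZVP this step's barrier moves by +3.3 kcal/mol: from 7.8 kcal/mol to 11.1 kcal/mol. Its class, 248 steps computed alike, has a median of +3.2 kcal/mol for that change, with eight of ten from +2.1 kcal/mol to +3.8 kcal/mol: this step lies inside that span. The barrier at B3LYP-D3(BJ)/def2-SVP with the class's median added came within 1.1 kcal/mol of the barrier at ωB97M-V/def2-TZVP in eight of ten or more of these steps: allow for as much on a next step of the class. For this step the sum is 11.0 kcal/mol and the barrier at ωB97M-V/def2-TZVP 11.1 kcal/mol: 0.1 kcal/mol apart, within the allowance; with nothing added the two barriers lie 3.3 kcal/mol apart; this step is one of the 248 steps counted.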